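Starting from `C[C@@H:9]1[CH:3]=[C:2](c2ccccn2)[CH2:6][C:1](=O)[O:4]1>>C/[CH:9]=[CH:3]\[C:2](c1ccccn1)=[CH2:6].O=[C:1]=[O:4]`, C6-C1 and C9-O4 have to break, while C6-C2, C3-C9 and O4-C1 have to rise to double bonds and C2-C3 has to drop to a single bond.

As drawn, from left to right, this step is a retro-hetero-Diels-Alder loss of carbon dioxide from a 3,6-dihydro-2-pyranone to a diene.

What is the starting molecule? It is a cyclic ester with one six-membered ring of its own atoms, which runs C1, O4, C9, C3, C2, C6 and back to C1. A pyridine ring hangs from it as a substituent.

What sits at each reacting atom? C1 is the carbonyl carbon: it bears the exocyclic oxygen and is joined to the ring oxygen O4 and to C6. C6 is a methylene carbon between C1 and C2. C2 bears the pyridine ring, joined through the carbon next to the pyridine nitrogen, and it is doubly bonded to C3. C3 bears one hydrogen. C9 is the stereocentre of the molecule: it bears a methyl group and one hydrogen, and it links C3 to O4.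

Where do the two breaks lie? Both lie in the six-membered ring, on either side of the ester group. The ring opens at these two places, so C1, O4 and the exocyclic oxygen leave as one fragment.

What is new in the products? One is carbon dioxide, with C1 doubly bonded to both of its oxygens. The other is the open-chain diene, with its double bonds at C6-C2 and C3-C9. C6 is now a terminal methylene end, C2 still bears the pyridine ring, and C9 is no longer a stereocentre. The methyl group on C9 and C2 on C3 are drawn on the same side of the new double bond.

Counted from the reactant at its lowest located minimum; in this class one molecule passes through the saddle point; all at B3LYP-D3(BJ)/def2-SVP, geometries and harmonic frequencies too, as an ideal gas at 298.15 K and 1 atm. A Gibbs free energy of activation adds to the electronic barrier the changes in zero-point energy, thermal enthalpy and, times minus the temperature, entropy. In electronic energy 42.0 kcal/mol, in free energy 39.8 kcal/mol: this reaction's correction comes to -2.2 kcal/mol. In the 491 reactions counted for this class the median correction is -2.2 kcal/mol, four in five from -2.9 kcal/mol to -1.4 kcal/mol; here it lies inside that range. Among these reactions a correction of -2.2 kcal/mol brought the electronic barrier to the one in free energy, within a margin of 0.8 kcal/mol, in at least four cases in five. 42.0 kcal/mol less 2.2 kcal/mol leaves 39.8 kcal/mol; computed: 39.8 kcal/mol; the gap, 0.0 kcal/mol, lies inside the margin.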